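Groups at the reacting atoms, read off `CC(=O)[N-:2][N+:8](C)=[CH2:7].c1coc([C:6]#[CH:1])c1>>CC(=O)[N:2]1[N:8](C)[CH2:7][CH:1]=[C:6]1c1ccco1`: N2 carries the acetyl group and a formal negative charge, N8 carries a methyl group and a formal positive charge, and C7 is a methylene end double-bonded to N8. The step drawn here, read from left to right, is a 1,3-dipolar cycloaddition of an azomethine imine to an alkyne. The azomethine imine `CC(=O)[N-:2][N+:8](C)=[CH2:7]` offers the chain of N2, N8 and C7, with the two termini N2 and C7 as its reacting ends. The alkyne `c1coc([C:6]#[CH:1])c1` has C1 as its terminal carbon, still bearing a hydrogen, and C6 as the inner carbon, bonded to the furan ring at the ring carbon next to the oxygen. Two bonds form: C7-C1 joins the methylene end to the terminal alkyne carbon, and N2-C6 joins the acetyl-bearing nitrogen to the furan-bearing carbon. C7-N8 drops to a single bond, and C1-C6, triple in the alkyne, is a double bond in the product. New in `CC(=O)[N:2]1[N:8](C)[CH2:7][CH:1]=[C:6]1c1ccco1` is a five-membered ring of N2, N8, C7, C1 and C6, neutral at both nitrogens, with C6 bearing the furan ring and C1 its one hydrogen. Counted from the separated molecules: electronic energies, gas phase, geometries from B3LYP-D3(BJ)/def2-SVP throughout. This step's barrier is 5.4 kcal/mol at B3LYP-D3(BJ)/def2-SVP and 8.8 kcal/mol at B3LYP-D3(BJ)/def2-TZVP: it moves by +3.4 kcal/mol. The median move among 392 steps of its class computed alike is +4.2 kcal/mol; eight of ten of those steps lie between +3.2 kcal/mol and +5.2 kcal/mol: this step lies inside that span. For a next step of this class computed alike, add the class's median to its barrier at B3LYP-D3(BJ)/def2-SVP and allow 1.0 kcal/mol either way for the barrier at B3LYP-D3(BJ)/def2-TZVP: among the steps counted the allowance covered eight of ten or more. Left as it stands, this step's 5.4 kcal/mol at B3LYP-D3(BJ)/def2-SVP lies 3.4 kcal/mol from its barrier at B3LYP-D3(BJ)/def2-TZVP; the sum with the median is 9.6 kcal/mol, 0.8 kcal/mol the distance left: within the allowance. None of the 392 steps counted is this step.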